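`N#CC[N:8]=[N+:7]=[N-:2].[CH:1]#[CH:6]`

Two bonds to make, N8-C1 and N2-C6, and nothing to break outright, in `N#CC[N:8]=[N+:7]=[N-:2].[CH:1]#[CH:6]>>N#CC[n:8]1[n:7][n:2][cH:6][cH:1]1`.

The step drawn here, read from left to right, is a 1,3-dipolar cycloaddition of an azide to an alkyne.

Notes on the left side. The azide is a chain of three nitrogens, N8, N7 and N2, with both links in the chain drawn as double bonds. N7, the middle atom, has the formal plus charge and N2, at the open end, has the formal minus charge. N8, at the other end, is neutral as drawn and carries a methylene group, and the methylene carries the cyano group. None of the atoms in those two groups has a label. They stand outside the list of bonds that change.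

The other molecule is acetylene itself: C1 and C6 joined by a triple bond, with one hydrogen on each carbon and nothing else. Both ends of the alkyne carry the same thing, so pairing N8 with C6 and N2 with C1 draws the same molecule as the labelled pairing.

The pairing to remember: N8-C1 joins the substituted end of the nitrogen chain to one alkyne carbon, and N2-C6 joins the negatively charged end to the other. C1 and C6 therefore bridge the two ends of the chain.

Three further bonds change without being cut. C1-C6 is a triple bond on the left, and N8-N7 and N7-N2 are double bonds on the left. On the right, all three are drawn as aromatic bonds of the ring, and each atom pair is still bonded.

New on the right is a five-membered ring of three adjacent nitrogens and two adjacent carbons, and two molecules have become one. N8 now bears the methylene group and C1, N2 has C6 as a neighbour, each ring carbon keeps its hydrogen, and the formal charges are gone.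

B3LYP-D3(BJ)/def2-SVP for energies, geometries and harmonic frequencies alike, ideal gases at 298.15 K and 1 atm each; in this class two molecules meet at the saddle point, and barriers count from the separated molecules.

Added here are the changes in zero-point energy and thermal enthalpy and the entropy term, which is minus the temperature times the change in entropy.

This reaction's barrier: 12.8 kcal/mol in electronic energy, 23.3 kcal/mol in free energy; the correction is +10.5 kcal/mol.

The entropy term alone comes to +10.4 kcal/mol: at the saddle point two molecules move as one unit, and free motion has turned into vibration.

132 reactions of the class are counted: their median correction is +12.4 kcal/mol, and four of five run from +11.5 kcal/mol to +14.1 kcal/mol; here it lies under that range.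

A margin of 1.7 kcal/mol around the electronic barrier plus 12.4 kcal/mol took in at least four in five of these reactions: keep it for a further reaction.

Here: 12.8 kcal/mol plus 12.4 kcal/mol makes 25.2 kcal/mol, against 23.3 kcal/mol computed: 1.9 kcal/mol apart, outside the margin.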